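The drawing of the step shows which groups sit on the reacting atoms: `COC(OC)[C:4](/[CH:8]=[N:3]/C)=[N+:5]=[N-:9]>>COC(OC)[c:4]1[cH:8][n:3](C)[n:9][n:5]1`. C4 bears a dimethoxymethyl group, a carbon with one hydrogen and two methoxy groups on it. This carbon stands next to the reacting atoms, and none of its bonds is on the list of those that change. C8 bears one hydrogen. N3 bears a methyl group. N5 and N9 bear no group at all.

What are the two molecules? The reactant `C/[N:3]=[CH:8]/[C:4](=[N+:5]=[N-:9])C(OC)OC` is an open chain of five reacting atoms. N3 is double-bonded to C8, C8 is singly bonded to C4, and C4 carries the diazo unit, with N5 in the middle of that unit and N9 at its free end. As drawn, N5 has a formal positive charge and N9 a formal negative charge. The product `COC(OC)c1cn(C)nn1` holds a five-membered ring of two carbon atoms and three nitrogen atoms, and it is drawn with no formal charges.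

As drawn, from left to right, this step is a ring closure of an alpha-diazoimine to a 1,2,3-triazole.

Which new bond appears? One bond forms, N3-N9, and it joins the two ends of the chain. N3 starts with two neighbours, C8 and the methyl carbon, and ends with three. N9 starts as a terminal atom and ends as a ring atom between N3 and N5.

Does any bond break? None does, as drawn. Each atom of the chain stays attached to the neighbours it had in the reactant, and N5 and N9 remain bonded to each other.

What happens to the bonds along the chain? In the drawing of the ring that places a double bond between C4 and C8, C8-C4 rises to a double bond. In that same drawing, N3-C8 drops to a single bond, and so does C4-N5.

Which groups pass through the step untouched? The dimethoxymethyl group stays on C4, the hydrogen stays on C8, and the methyl group stays on N3.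

How far along its path does the saddle point of this ring closure lie?

At B3LYP-D3(BJ)/def2-SVP in the gas phase: electronic energies, counted from the minimum at the reactant end of the path; a bond's progress is the share made of its change in Wiberg bond order between the path's two ends. 7.0 kcal/mol is the barrier, -23.8 kcal/mol the reaction energy. The saddle point in numbers: N3-N9 2.30 Å (bond order 0.30). The 54 steps of its class, computed alike, have a median of 20% for how far the forming bond has come at the saddle point, and eight of ten lie between 16% and 23%; here it is 20%: this step lies inside that span. Of these steps the half with a reaction energy of -22.4 kcal/mol or under has its saddle points at a median of 19%, the other half at 21%: in this class the bonds have come less far at the saddle points of the more downhill steps; this step is of the more downhill half. From class to class: of the 87 classes computed alike, the third whose median reaction energies are the most downhill (-107.9 kcal/mol to -31.5 kcal/mol) has its classes' saddle points at a median of 27%, the middle third 39%, the third at the uphill end (-9.5 kcal/mol to +39.7 kcal/mol) 51%; this step's class, at -22.4 kcal/mol, is of the middle third; for related steps textbooks know this direction, the more downhill the earlier the saddle point, as the Hammond postulate.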